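Which number is the barrier of this step, when one saddle point seems to carry so many?

Let us start with the bonds, read from the reaction as drawn: `c1cc(-[c:4]2nc[cH:6][n:9][n:3]2)ccn1.c1coc([C:8]#[CH:1])n1>>c1cc(-[c:4]2nc[cH:6][cH:1][c:8]2-c2ncco2)ccn1.[N:9]#[N:3]`. C4-C8 and C6-C1 are the two new bonds, and C4-N3 and N9-C6 are the two that break. N3 and N9 stay joined and leave as `N#N`, while C8 and C1 take their place in the ring of `c1cnc(-c2ccncc2)c(-c2ncco2)c1`.

As drawn, from left to right, this step is a Diels-Alder reaction of a triazine or pyridazine with an alkyne in which dinitrogen leaves in the same kinetic step.

From the saddle point the path followed at this level leads down to the aromatic ring and dinitrogen and passes the bicyclic adduct's geometry without stopping at a minimum.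

What stands open, then? How high is the saddle point above the starting molecules, and how far does that height move when the kind of energy, the method or the surrounding medium changes? Ask those three things of every number you meet.

We need one convention to begin with: unless something else is named, barriers are counted from the separated molecules and given in electronic energy, in the gas phase, at ωB97M-V/def2-TZVP//B3LYP-D3(BJ)/def2-SVP. On that footing, the climb to the saddle point is a 23.1 kcal/mol barrier in electronic energy above the separated molecules at ωB97M-V/def2-TZVP//B3LYP-D3(BJ)/def2-SVP in the gas phase. Keep that number in hand as the reference for everything that comes.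

What happens when the vibrations enter? The next kind of energy brings in the zero-point term, and the calculation places the saddle point at a 23.6 kcal/mol barrier in electronic energy with zero-point energy above the separated molecules at ωB97M-V/def2-TZVP//B3LYP-D3(BJ)/def2-SVP in the gas phase. Enthalpy comes next, with a 23.2 kcal/mol barrier in enthalpy above the separated molecules at ωB97M-V/def2-TZVP//B3LYP-D3(BJ)/def2-SVP in the gas phase. Free energy is the following stop, and here the calculation has a 37.1 kcal/mol barrier in free energy (harmonic, 1 atm) above the separated molecules at ωB97M-V/def2-TZVP//B3LYP-D3(BJ)/def2-SVP in the gas phase.

Two choices remain inside the free energy: the treatment of the low modes and the standard state. The low-mode treatment gives a 37.9 kcal/mol barrier in free energy (low modes after Grimme, 1 atm) above the separated molecules at ωB97M-V/def2-TZVP//B3LYP-D3(BJ)/def2-SVP in the gas phase.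

A standard state is the fixed reference, a pressure for a gas and a concentration for dissolved molecules, at which every species is counted in a free energy.

With the concentration as reference, the harmonic treatment gives a 35.2 kcal/mol barrier in free energy (harmonic, 1 M) above the separated molecules at ωB97M-V/def2-TZVP//B3LYP-D3(BJ)/def2-SVP in the gas phase. The low-mode treatment under that same reference gives a 36.0 kcal/mol barrier in free energy (low modes after Grimme, 1 M) above the separated molecules at ωB97M-V/def2-TZVP//B3LYP-D3(BJ)/def2-SVP in the gas phase. The saddle point has stayed put through this whole walk; the quantity counted is what has changed.

And when the method changes on the same geometries? Level after level on the same structures (the saddle point and the minima on both sides, from B3LYP-D3(BJ)/def2-SVP), the barrier in electronic energy above the separated molecules in the gas phase reads 15.7 kcal/mol at B3LYP-D3(BJ)/def2-SVP, 14.4 kcal/mol at B3LYP-D3(BJ)/6-31G(d), 19.8 kcal/mol at M06-2X/6-31G(d) and 23.1 kcal/mol at ωB97M-V/def2-TZVP. Set against the geometry's own level, from B3LYP-D3(BJ)/def2-SVP to B3LYP-D3(BJ)/6-31G(d)//B3LYP-D3(BJ)/def2-SVP the barrier, counted from the separated molecules, falls by 1.3 kcal/mol; both barriers are in electronic energy in the gas phase. For the remaining pair, from B3LYP-D3(BJ)/def2-SVP to M06-2X/6-31G(d)//B3LYP-D3(BJ)/def2-SVP the barrier, counted from the separated molecules, rises by 4.1 kcal/mol; both barriers are in electronic energy in the gas phase.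

Does a surrounding solvent move the number? Take the media one at a time. For acetonitrile, the barrier, counted from the separated molecules, moves by 0.8 kcal/mol on the way from the gas phase into a conductor-like polarizable continuum model of acetonitrile, at B3LYP-D3(BJ)/def2-SVP, in electronic energy: the two values count as about the same. With the other acetonitrile model, the barrier, counted from the separated molecules, moves by 1.0 kcal/mol on the way from the gas phase into the SMD (solvation model based on density) continuum model of acetonitrile, at B3LYP-D3(BJ)/def2-SVP, in electronic energy: the two values count as about the same. For toluene, the barrier, counted from the separated molecules, moves by 0.5 kcal/mol on the way from the gas phase into a conductor-like polarizable continuum model of toluene, at B3LYP-D3(BJ)/def2-SVP, in electronic energy: the two values count as about the same. With the other toluene model, the barrier, counted from the separated molecules, rises by 1.7 kcal/mol on the way from the gas phase into the SMD (solvation model based on density) continuum model of toluene, at B3LYP-D3(BJ)/def2-SVP, in electronic energy.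

Where does the step lead? The path has a -91.3 kcal/mol reaction energy in electronic energy between the minima at the two ends of the path at B3LYP-D3(BJ)/def2-SVP in the gas phase. The step has a -95.8 kcal/mol reaction energy in electronic energy between the minima at the two ends of the path at ωB97M-V/def2-TZVP//B3LYP-D3(BJ)/def2-SVP in the gas phase.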